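`N[CH:2]1C[CH:8]1[NH2:6].[NH:3]=[CH2:1]`

Let's begin with the bonds that have to be made and broken. C2-C1 and N3-H6 form; C2-C8 and N6-H6 break. C8-N6 rises to a double bond, and C1-N3 drops to a single bond.

Where do these atoms stand in the molecules? In `N[CH:2]1C[CH:8]1[NH2:6]` you have a ring of three carbons: C2 carries an amino group, C8 carries the amino group with N6, and a methylene carbon links the two. The partner, `[CH2:1]=[NH:3]`, brings C1 and N3, joined by a double bond. What do you get when the changes are made? H6 passes from N6 to N3, C1 attaches to C2, and the ring opens. The result is `[H]/[N:6]=[CH:8]/C[CH:2](N)[CH2:1][NH2:3]`, an open chain with N6 at one end, N3 at the other, and the remaining amino group still on C2.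

All of this belongs to the same step. At the saddle point, the reacting atoms C2, C1, N3, H6, N6 and C8 form a ring of six atoms. That saddle point and the minima on both sides were optimised at B3LYP-D3(BJ)/def2-SVP, and every other level here is a single point on those geometries.

So two questions are open for you. What does changing the level do to the barrier of this step? And how high is the barrier at each level? What follows is electronic energy at B3LYP-D3(BJ)/def2-SVP in the gas phase wherever nothing else is named, with each barrier counted from the separated molecules.

Take the single points in turn, and start with the shifts. Going from B3LYP-D3(BJ)/def2-SVP to M06-2X/def2-TZVP//B3LYP-D3(BJ)/def2-SVP, in electronic energy in the gas phase, raises the barrier, counted from the separated molecules, by 13.2 kcal/mol. For the second single point, going from B3LYP-D3(BJ)/def2-SVP to ωB97M-V/def2-TZVP//B3LYP-D3(BJ)/def2-SVP, in electronic energy in the gas phase, raises the barrier, counted from the separated molecules, by 13.9 kcal/mol.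

And the barriers themselves, level by level? With the saddle point and the minima on both sides kept as optimised at B3LYP-D3(BJ)/def2-SVP, the barrier in electronic energy above the separated molecules in the gas phase comes to 32.3 kcal/mol at B3LYP-D3(BJ)/def2-SVP, 45.5 kcal/mol at M06-2X/def2-TZVP and 46.2 kcal/mol at ωB97M-V/def2-TZVP.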